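`C[C:8]1=[CH:3][CH:5]=[C:4](c2ccccc2F)[CH2:9][S:6](=O)(=O)[CH2:1]1`

Two methylene carbons, C1 and C9, flank the sulfonyl sulfur S6, which bears two oxygens. Next to C1 stands C8, with a methyl group; next to C9 stands C4, with an ortho-fluorophenyl group. The reaction as drawn is `C[C:8]1=[CH:3][CH:5]=[C:4](c2ccccc2F)[CH2:9][S:6](=O)(=O)[CH2:1]1>>C[C:8](/[CH:3]=[CH:5]\[C:4](c1ccccc1F)=[CH2:9])=[CH2:1].O=[S:6]=O`. The step drawn here, read from left to right, is a cheletropic loss of sulfur dioxide from a 2,7-dihydrothiepine 1,1-dioxide to a hexa-1,3,5-triene whose middle double bond is cis along the chain.

What does the reactant look like? It is `C[C:8]1=[CH:3][CH:5]=[C:4](c2ccccc2F)[CH2:9][S:6](=O)(=O)[CH2:1]1`, a ring of seven atoms, which run S6, C1, C8, C3, C5, C4, C9 and back to S6. Its two carbon-carbon double bonds are C3-C8 and C4-C5, joined through the single bond C5-C3. C3 and C5 each bear one hydrogen.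

Which bonds are lost? C9-S6 breaks and C1-S6 breaks: two bonds break, both at S6. The sulfur departs with its two oxygens as `O=S=O`, a molecule of three atoms, and the ring is open. No bond forms between atoms that were apart in the reactant.

What is new in the carbon skeleton? C9-C4 rises to a double bond, C5-C3 rises to a double bond, and C8-C1 rises to a double bond. C4-C5 drops to a single bond, and C3-C8 drops to a single bond. The product is `[CH2:1]=[C:8](C)/[CH:3]=[CH:5]\[C:4](=[CH2:9])c1ccccc1F`, an open chain of six carbons, and C1 and C9 are now its methylene ends, each bearing two hydrogens and bonded to carbon alone.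

The two barriers are taken from the reactant at its lowest located minimum; one level serves throughout, B3LYP-D3(BJ)/def2-SVP, for geometries and harmonic frequencies too; free energies are for an ideal gas at 1 atm, 298.15 K; in this class one molecule passes through the saddle point. A free energy of activation holds more than the electronic barrier: the changes in zero-point energy and thermal enthalpy, and the entropy change times minus the temperature. This step's barrier is 22.2 kcal/mol in electronic energy and 18.0 kcal/mol in free energy: a correction of -4.2 kcal/mol. 109 of this class's steps give a median correction of -4.0 kcal/mol; their middle four fifths span -4.7 kcal/mol to -3.1 kcal/mol; the step told here lies inside that range. A margin of 0.9 kcal/mol around the electronic barrier less 4.0 kcal/mol took in at least four in five of these steps: keep it for a further step. The rule's answer for this step is 18.2 kcal/mol, the calculated barrier 18.0 kcal/mol; they part by 0.2 kcal/mol: inside the margin. With the geometries unchanged, a better level, ωB97M-V/def2-TZVP, gives this step an electronic barrier of 38.8 kcal/mol.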